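What can be read off the drawings before any energy is asked for? In `CO[c:7]1o[cH:4][cH:8][cH:5]1` a methoxy group sits on C7, next to the ring oxygen, while C4, at the other side of that oxygen, carries only hydrogen. In `O=C[CH:1]=[CH2:9]` the aldehyde group sits on C1, and C9 is a bare methylene end. C7-C9 forms and C4-C1 forms, giving `CO[C@@:7]12O[C@@H:4]([CH:8]=[CH:5]1)[C@@H:1](C=O)[CH2:9]2`, in which the ring oxygen bridges C7 and C4. The reacting atoms form a ring of six atoms at the transition state, which is endo, with the enal s-cis.

How high should the climb be? The forecaster reasoned that the methoxy group enriches the diene and should ease the reaction with the enal. It reasoned that this way of joining the ends would leave the polar help partly unused, and that the s-cis shape of the enal would cost something. For the reaction energy it expected a release of energy from turning two pi bonds into two sigma bonds, and it expected the bridged bicyclic ether to take part of that release back.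

A number means nothing until its convention is fixed: the level is ωB97M-V/def2-TZVP//B3LYP-D3(BJ)/def2-SVP in the gas phase and the energies are given in electronic energy, unless something else is named; a barrier is counted from the separated molecules. Under that convention the saddle point stands at a barrier of 17.9 kcal/mol in electronic energy above the separated molecules at ωB97M-V/def2-TZVP//B3LYP-D3(BJ)/def2-SVP in the gas phase. On the height: the blind forecast of 20.0 kcal/mol for the barrier in electronic energy above the separated molecules at ωB97M-V/def2-TZVP//B3LYP-D3(BJ)/def2-SVP in the gas phase came out 2.1 kcal/mol too high. The products lie at a reaction energy of -14.1 kcal/mol in electronic energy between the separate, relaxed molecules of the two sides at ωB97M-V/def2-TZVP//B3LYP-D3(BJ)/def2-SVP in the gas phase. The blind forecast of -17.0 kcal/mol for the reaction energy in electronic energy between the separate, relaxed molecules of the two sides at ωB97M-V/def2-TZVP//B3LYP-D3(BJ)/def2-SVP in the gas phase came out 2.9 kcal/mol too low.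

Which kind of energy is meant? Step by step, going from electronic energy to electronic energy with zero-point energy at B3LYP-D3(BJ)/def2-SVP in the gas phase raises the barrier, counted from the separated molecules, by 1.3 kcal/mol. Next, going from electronic energy to enthalpy at B3LYP-D3(BJ)/def2-SVP in the gas phase moves the barrier, counted from the separated molecules, by 0.5 kcal/mol, which counts as about the same. With the thermal terms all in, going from electronic energy to free energy (harmonic, 1 atm) at B3LYP-D3(BJ)/def2-SVP in the gas phase raises the barrier, counted from the separated molecules, by 14.3 kcal/mol. Treating the low modes differently, going from electronic energy to free energy (low modes after Grimme, 1 atm) at B3LYP-D3(BJ)/def2-SVP in the gas phase raises the barrier, counted from the separated molecules, by 14.5 kcal/mol. What has to be known next is the standard state. For dissolved species the standard state is an agreed concentration, the same for every species, and for a gas it is an agreed pressure. With the concentration as standard state the calculation arrives at a barrier of 30.3 kcal/mol in free energy (harmonic, 1 M) above the separated molecules at ωB97M-V/def2-TZVP//B3LYP-D3(BJ)/def2-SVP in the gas phase.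

And from where is the count taken? With the other zero the same saddle point has a barrier of 19.2 kcal/mol in electronic energy above the complex of the two partners at ωB97M-V/def2-TZVP//B3LYP-D3(BJ)/def2-SVP in the gas phase.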